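Look at the groups on the reacting atoms in this step: `C=C(C)[C@@H]1CC[C@]2(C1)[C@H](C)C[C@H](O)C[C@@H]2/[CH:6]=[N:5]\c1ccc(F)cc1.O=[C:10]([C@@H]1CCC[N:8]1[C:1]1=[CH:2]CCCC1)[OH:4]>>C=C(C)[C@@H]1CC[C@]2(C1)[C@H](C)C[C@H](O)C[C@@H]2[C@H:6]([NH:5]c1ccc(F)cc1)[C@@H:2]1CCCC/[C:1]1=[N+:8]1/CCC[C@H]1[C:10](=O)[O-:4]`. In the substrate, C6 is the imine carbon. It carries one hydrogen and a carbon of the ring system, and it is double-bonded to N5, which bears a fluorophenyl group. In the cyclohexanone proline enamine, N8 is bonded to C1, and C1 is double-bonded to C2, a ring carbon with one hydrogen. The carbon next to N8 in the proline ring carries the carboxylic acid group, with C10 as its carbon and H4 on O4. OrbMol v2, a neural network potential, gave the structures and energies.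

Comparing the two sides of the drawing, C6-C2 forms, N5-H4 forms and H4-O4 breaks. C1-C2 drops to a single bond, C6-N5 drops to a single bond, and N8-C1 rises to a double bond. The product has a positive formal charge on N8 and a negative one on O4.

The reaction is an addition of a proline enamine to an imine.

How high is the barrier of this step? What number does it take when the kind of energy changes?

For what comes next, gas-phase electronic energy is meant, and barriers count from the separated molecules, where nothing else is named.

The bare electronic energy comes first, and the calculation finds a 5.3 kcal/mol barrier in electronic energy above the separated molecules. Only one starting conformer was followed. Free energy is the next kind to place, and there the step has a 21.8 kcal/mol barrier in free energy (Grimme, 1 atm) above the separated molecules. Going from electronic energy to free energy (Grimme, 1 atm) raises the barrier, counted from the separated molecules, by 16.5 kcal/mol. The energy of the saddle point was lowered by three tenths of a kcal/mol, a correction fitted to DFT for this class.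

A standard state is the agreed pressure or concentration of each species to which a free energy is referred. With a concentration as that reference, the same saddle point has a 19.9 kcal/mol barrier in free energy (Grimme, 1 M) above the separated molecules. Going from electronic energy to free energy (Grimme, 1 M) raises the barrier, counted from the separated molecules, by 14.6 kcal/mol.

The step has a reaction energy of 1.0 kcal/mol in electronic energy between the minima at the two ends of the path. The potential was fitted to ωB97M-V/def2-TZVPD.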